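In `C/[N:5]=[N+:1](\C)[N-:2]C1CC1.C1C[CH:7]=[CH:9]O1>>C[N:5]1[N:1](C)[N:2](C2CC2)[C@@H:9]2OCC[C@H:7]12`, N5-C7 forms and N2-C9 forms, while N5-N1 drops to a single bond and C7-C9 drops to a single bond; no drawn bond is lost outright.

As drawn, from left to right, this step is a 1,3-dipolar cycloaddition of an azimine to an alkene.

What does each reactant carry at its reacting atoms? The azimine `C/[N:5]=[N+:1](\C)[N-:2]C1CC1` is an open chain of three nitrogens, N5, N1 and N2. N5 bears a methyl group and is double-bonded to N1. N1 bears a second methyl group and the positive charge. N2 bears a cyclopropyl group and the negative charge. The alkene `[CH:7]1=[CH:9]OCC1` is a ring of five atoms: one oxygen, two methylene carbons, C7 and C9. C9 is bonded to the ring oxygen, and C7 is bonded to a methylene carbon.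

What stands on the product side? The product `C[N:5]1[C@H:7]2CCO[C@H:9]2[N:2](C2CC2)[N:1]1C` is one neutral molecule with two rings of five atoms that share C7-C9. One ring is made of N5, N1, N2, C9 and C7, and the other is the oxygen ring of the alkene. C9 now bears both oxygen and N2, and C7 bears N5 and a methylene carbon. The drawing fixes the configuration at C7 and at C9.

The comparison is of electronic energies in the gas phase; a reaction energy is the difference between the separate, relaxed molecules of the two sides; one set of geometries, optimised at B3LYP-D3(BJ)/def2-SVP, serves both levels.

The reaction energy of this step is -50.5 kcal/mol at M06-2X/def2-TZVP, -53.0 kcal/mol at ωB97M-V/def2-TZVP; the shift is -2.5 kcal/mol.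

Within the class, over 232 counted steps, the shift has a median of -2.1 kcal/mol, eight of ten from -2.6 kcal/mol to -1.2 kcal/mol; this step, one of those counted, lies inside that span.

On a further step of the class, its reaction energy at M06-2X/def2-TZVP less 2.1 kcal/mol stands for the one at ωB97M-V/def2-TZVP, usually to within 0.9 kcal/mol (how far that span reaches from its median); what the margin covers is the shift's spread among the counted steps, not the error of either level.

Applied to this step, the rule turns -50.5 kcal/mol into -52.6 kcal/mol (less 2.1 kcal/mol); the calculation at ωB97M-V/def2-TZVP has -53.0 kcal/mol; the two values lie 0.4 kcal/mol apart, inside the margin.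

How often such an estimate holds was counted on some computed cases of the class; for further cases it may hold less often.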